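Student: How high is the barrier for closing `[H]/N=C\C(C)=C=C` to `C=C1NC=C1C`, and what does the transition state look like?

Tutor: Let us begin with a forecaster who saw only the two structures. The forecaster pictured a four-electron ring closure within one short conjugated chain. It reasoned that the two ends of the chain would have to twist toward each other, and that the short tether should leave them no room to relax. The forecaster judged the small ring of the product to be costly, and it reasoned that the exocyclic double bond would add to that cost. The forecaster concluded that the barrier should be of the size it thought typical for thermal closures of this kind. The forecaster thought the reaction would probably cost energy, and it inferred that the transition state should be late. It reasoned that nitrogen is the smaller atom, so the forming bond should already be fairly short at the saddle point.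

Now read the drawn structures yourself. In `[H]/[N:9]=[CH:6]\[C:5](C)=[C:1]=C`, the imine nitrogen N9 is joined through C6 and C5 to C1, the central carbon of the allene. In `C=[C:1]1[NH:9][CH:6]=[C:5]1C`, N9-C1 forms, so a ring of four atoms closes, and the former terminal carbon of the allene remains outside it as a methylene group. C5-C1 drops to a single bond, C5-C6 rises to a double bond, and C6-N9 drops to a single bond. C5 carries the methyl group throughout.

Then to the calculation, starting with geometry. In the optimised saddle point the reacting atoms form a ring of four atoms, and the vibrational analysis has a single imaginary frequency of 765i cm-1. The new bond shows an N9-C1 distance of 2.06 Å at the transition state, against an N9-C1 distance of 1.46 Å at the product end of the path. For this length, the blind forecast of 2.00 Å for N9-C1 at the transition state is 0.06 Å shorter than the calculated value and counts as a hit.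

Next comes the energy, and a convention is needed: barriers are counted from the minimum at the reactant end of the path; unless something else is named they are given in electronic energy, in the gas phase, at B3LYP-D3(BJ)/def2-SVP. The closure has a barrier in electronic energy above the minimum at the reactant end of the path at B3LYP-D3(BJ)/def2-SVP in the gas phase that comes to 46.5 kcal/mol. The blind forecast of 42.0 kcal/mol for the barrier in electronic energy above the minimum at the reactant end of the path at B3LYP-D3(BJ)/def2-SVP in the gas phase lies 4.5 kcal/mol under the calculated value. Across the whole step the computed path has a reaction energy in electronic energy between the minima at the two ends of the path at B3LYP-D3(BJ)/def2-SVP in the gas phase that comes to 5.1 kcal/mol, and the path runs in one stage.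

What remains is how far the bonds have come at the saddle point. A word on the quantities: charges are IAO charges and bond orders are Wiberg bond orders in the IAO basis. The ring bonds appear as N9-C1 with a bond order of 0.56 at the transition state, C5-C1 with a bond order of 1.38 and C5-C6 with a bond order of 1.44. The fourth side of the ring is C6-N9 with a bond order of 1.39. By the same analysis, N9-C1 has covered 52% of the way to its product bond order. On the position of the saddle point along the path, the blind forecast that the transition state would be late does not hold: this is a central transition state.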